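Which bonds are made and broken in this step, and how high is its barrier from one calculation to another?

Let us set the step down as drawn, with labels on the reacting atoms: `C1CCC([C@H:1]2[CH:2]=[CH:3][CH2:8]2)C1>>C1CCC(/[CH:1]=[CH:2]/[CH:3]=[CH2:8])C1`. The step drawn here, read from left to right, is an electrocyclic ring opening of a cyclobutene.

One bond has to break, and that is C1-C8, the single bond between the two saturated carbons of the ring. The bonds to be made are double bonds between atoms that are already joined: C1-C2 rises to a double bond, and C3-C8 rises to a double bond. C2-C3, the double bond of the reactant, drops to a single bond.

Now look at what carries these changes. In the reactant, C1, C2, C3 and C8 make up a four-membered ring, and you can read it around the labels: C1 to C2, C2 to C3, C3 to C8, C8 to C1. C2 and C3 each bear one hydrogen. C8 is a methylene carbon with two hydrogens. C1 is the stereocentre of the molecule, and it bears one hydrogen and a cyclopentyl group. That group is a saturated five-membered ring, joined to C1 through one of its carbons, and none of its atoms carries a label. C2, C3 and C8 bear no other substituent, so C1 is the one substituted carbon of the four-membered ring.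

The product is an open chain, a conjugated diene: C1 keeps the cyclopentyl group and one hydrogen on a trans double bond to C2, and C8 is now a terminal methylene doubly bonded to C3.

Geometries from B3LYP-D3(BJ)/def2-SVP; on them electronic energies in the gas phase, barriers from the reactant at its lowest located minimum. The barrier of this step: 35.8 kcal/mol at M06-2X/def2-TZVP; 36.2 kcal/mol at ωB97M-V/def2-TZVP; the move, +0.4 kcal/mol. Its class, 208 steps computed alike, has a median of +0.3 kcal/mol for that change, with eight of ten from 0.0 kcal/mol to +0.9 kcal/mol: this step lies inside that span. The class's median move, +0.3 kcal/mol, is small: what counts on a next step of this class computed alike is the allowance: the barrier at M06-2X/def2-TZVP with the median added came within 0.6 kcal/mol of the barrier at ωB97M-V/def2-TZVP in eight of ten or more of these steps. For this step too the sum came within the allowance: 36.1 kcal/mol, 0.1 kcal/mol from its barrier at ωB97M-V/def2-TZVP.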